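How far apart do two kinds of calculation put the barrier of this ring's loss of sulfur dioxide, and what should I allow for on a next step like it?

Let us take it slowly, starting with the groups at the reacting atoms in `CCO[C:9]1=[CH:6][CH2:8][S:4](=O)(=O)[CH2:10][CH:3]=[CH:2]1>>CCO/[C:9]([CH:6]=[CH2:8])=[CH:2]/[CH:3]=[CH2:10].O=[S:4]=O`: S4 bears two oxygens and stands between two methylene carbons, C8 and C10. The step drawn here, read from left to right, is a cheletropic loss of sulfur dioxide from a 2,7-dihydrothiepine 1,1-dioxide to a hexa-1,3,5-triene whose middle double bond is cis along the chain.

The ring has seven atoms. Next to the methylene carbons lie the ring's two double bonds: C8 is bonded to C6, which is double-bonded to C9, and C10 is bonded to C3, which is double-bonded to C2. C9 bears the ethoxy group through its oxygen, and a single bond joins C9 to C2. In the step, C8-S4 breaks and C10-S4 breaks, and S4 leaves with its two oxygens as sulfur dioxide. C8-C6, C3-C10 and C9-C2 each rise to a double bond, while C6-C9 and C2-C3 each drop to a single bond. What is new in the product is an open chain of six carbons with C8 and C10 as its methylene ends.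

On geometries from B3LYP-D3(BJ)/def2-SVP throughout: electronic energies in the gas phase, with barriers from the reactant at its lowest located minimum. The barrier of this step: 20.4 kcal/mol at B3LYP-D3(BJ)/def2-SVP; 38.2 kcal/mol at ωB97M-V/def2-TZVP; the move, +17.8 kcal/mol. The 137 steps of its class computed alike show +16.9 kcal/mol in the median for that change, eight of ten between +16.2 kcal/mol and +17.3 kcal/mol: this step lies over the upper end of that span. On a next step computed alike the B3LYP-D3(BJ)/def2-SVP barrier and the class's median together estimate the barrier that ωB97M-V/def2-TZVP would give, allowance 0.7 kcal/mol: no fewer than eight of ten counted steps lay within the allowance. If nothing is added, this step's barrier at B3LYP-D3(BJ)/def2-SVP is 17.8 kcal/mol off the one at ωB97M-V/def2-TZVP; counting the median in, the sum is 37.3 kcal/mol, the distance 0.9 kcal/mol: outside the allowance. The 137 steps counted include this step.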